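`C[Se@@:7](=[O:6])[CH2:3][CH2:2]c1cccc(C#N)c1>>C[Se:7][OH:6].N#Cc1cccc([CH:2]=[CH2:3])c1`

`CC(=O)N[CH2:2][CH2:3][Se@@:7](C)=[O:6]>>CC(=O)N[CH:2]=[CH2:3].C[Se:7][OH:6]`

Taken from left to right as drawn, each of the two reactions is a selenoxide syn elimination.

Both reactions have the same set of reacting atoms. On the left-hand side of each stands a single molecule in which Se7 carries a methyl group and O6 and is bonded to C3, a methylene carbon; C3 is bonded to C2, which bears H2. On the right-hand side of each stand two molecules. In one, Se7 keeps its methyl group and is bonded to O6, and O6 is bonded to the former H2. The other is an alkene with C3 as its terminal methylene carbon and C2 as its second alkene carbon. H2-O6 is the new bond of the right-hand side. H2-C2 and C3-Se7 are gone from it, C2-C3 rises to a double bond, and O6-Se7 drops to a single bond.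

The one group that is changed is the group on C2. In the 3-cyanophenyl member, a benzene ring is joined to C2 through one ring carbon, and the cyano group stands further off, meta to that ring carbon. In the acetamido member, the nitrogen of the acetamido group is bonded directly to C2. On the left-hand side this group sits on C2, an atom whose bonds change, and on the right-hand side it sits on the same atom, now an alkene carbon.

A difference of 1.0 kcal/mol or less is too close to call; above that, the lower reaction energy is the more negative or less positive one; the level B3LYP-D3(BJ)/def2-SVP and the gas phase are common to the four reaction energies; structures are not part of the comparison: reactants and products are those of B3LYP-D3(BJ)/def2-SVP, and so are the harmonic frequencies; one definition serves both members: right-hand side less left-hand side, taken between the separate, relaxed molecules of the two sides; the conditions behind a free energy are an ideal gas at 1 atm for each molecule, and 298.15 K; both reactions split one molecule into two; the entropy gained with the new free motion enters only the free energy, with a minus sign.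

The 3-cyanophenyl member has a reaction energy of 2.2 kcal/mol in electronic energy, the acetamido member one of 0.1 kcal/mol; the acetamido member's reaction energy is the lower of the two, by 2.1 kcal/mol.

For the reaction energy in free energy the calculation returns -12.9 kcal/mol for the 3-cyanophenyl member and -15.9 kcal/mol for the acetamido member; the difference comes to 3.0 kcal/mol, and the lower value belongs to the acetamido member.

On paper, the acetamido member's reaction forwards and the 3-cyanophenyl member's backwards add up to an exchange, whose energy is the acetamido member's reaction energy less the 3-cyanophenyl member's.

Between electronic energy and free energy the shifts in reaction energy are -15.1 kcal/mol for the 3-cyanophenyl member, -16.0 kcal/mol for the acetamido member; the difference reads -2.1 kcal/mol in electronic energy and -3.0 kcal/mol in free energy and so changes by 0.9 kcal/mol.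

The count for this class covers 67 pairs built from 71 reactions: by size, reaction energies shift by 15.4 kcal/mol in the median and differences change by 0.7 kcal/mol; eight in ten differences change by no more than 1.5 kcal/mol; 49 pairs can be ranked in electronic energy, and in free energy the ranking is unchanged in 42, reversed in 1 and lost, as too close, in 6; this pair was itself counted for the class.

For a pair of the class that was not counted, the difference in electronic energy serves as the estimate in free energy, to within 1.5 kcal/mol eight times out of ten; of the 49 ranked pairs the ranking survives in 42; a difference changes by 0.7 kcal/mol in the median, a reaction energy on its own shifts by 15.4 kcal/mol: at least twice as much; the counts compare one setting with the other and give no verdict on the harmonic treatment.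

Carried over unchanged, this pair's difference would be off by 0.9 kcal/mol, within the 1.5 kcal/mol allowed; in electronic energy as in free energy, the lower reaction energy belongs to the acetamido member.

How often such an estimate holds was counted on some computed cases of the class; for further cases it may hold less often.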